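I begin with the drawing: `COc1cccc(/[CH:3]=[CH:8]/[CH2:6][O:7][CH:4]=[CH2:5])c1>>COc1cccc([C@@H:3]([CH2:5][CH:4]=[O:7])[CH:8]=[CH2:6])c1`. C3 carries a benzene ring with a methoxy group meta to the chain. C3 is double-bonded to C8, and C8 is joined to the methylene C6. C6 holds the ether oxygen O7. O7 sits on the vinyl unit C4 and C5, and C5 is the bare methylene end.

Now I commit to the bond changes. C5-C3 forms. O7-C6 breaks. C4-O7 rises to a double bond, and so does C6-C8. C5-C4 drops to a single bond, and so does C8-C3.

As drawn, from left to right, this step is a Claisen-type [3,3]-sigmatropic rearrangement of an allyl vinyl or allyl aryl ether, sulfide or amine.

What would one expect from these structures? The forecaster reasoned that C3 and C8 start out conjugated with the ring. It expected that breaking this conjugation would cost something. That cost should put the barrier somewhat above that of the parent system. The forecaster expected the ring to delocalize partial positive or radical character on C3 at the saddle point. That should partly compensate. The meta methoxy group should have a small effect.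

The forecaster reasoned that trading a carbon-carbon pi bond and a carbon-oxygen single bond for a carbon-oxygen double bond and a carbon-carbon single bond would run downhill. It thought the lost conjugation between alkene and ring would pay back part of that gain.

Now I fix how I count. Here the level is ωB97M-V/def2-TZVP//B3LYP-D3(BJ)/def2-SVP in the gas phase, energies are told in electronic energy and a barrier is measured from the reactant at its lowest located minimum, save where something else is named.

The calculation finds a barrier that comes to 33.2 kcal/mol above the reactant at its lowest located minimum, in electronic energy at ωB97M-V/def2-TZVP//B3LYP-D3(BJ)/def2-SVP in the gas phase. The blind forecast of 31.0 kcal/mol for the barrier in electronic energy above the reactant at its lowest located minimum at ωB97M-V/def2-TZVP//B3LYP-D3(BJ)/def2-SVP in the gas phase lies 2.2 kcal/mol under the calculated value.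

That is the bare electronic number, and I move on from it term by term. With zero-point energy I write down a barrier that comes to 31.7 kcal/mol above the reactant at its lowest located minimum, in electronic energy with zero-point energy at ωB97M-V/def2-TZVP//B3LYP-D3(BJ)/def2-SVP in the gas phase. Enthalpy is my next stop, and there I note a barrier that comes to 31.2 kcal/mol above the reactant at its lowest located minimum, in enthalpy at ωB97M-V/def2-TZVP//B3LYP-D3(BJ)/def2-SVP in the gas phase. Free energy comes after that, and I take a barrier that comes to 33.5 kcal/mol above the reactant at its lowest located minimum, in free energy (harmonic, 1 atm) at ωB97M-V/def2-TZVP//B3LYP-D3(BJ)/def2-SVP in the gas phase. Going from electronic energy to free energy (harmonic, 1 atm) at B3LYP-D3(BJ)/def2-SVP in the gas phase moves the barrier, counted from the reactant at its lowest located minimum, by 0.3 kcal/mol: the two values count as about the same.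

Next, the soft vibrations. Grimme's treatment gives each vibration an entropy between that of a harmonic oscillator and that of a free rotor, closer to the rotor the softer the vibration, and it leaves zero-point energy and enthalpy harmonic. Applying it, I get a barrier that comes to 32.8 kcal/mol above the reactant at its lowest located minimum, in free energy (low modes after Grimme, 1 atm) at ωB97M-V/def2-TZVP//B3LYP-D3(BJ)/def2-SVP in the gas phase.

I switch the standard state and record a barrier that comes to 33.5 kcal/mol above the reactant at its lowest located minimum, in free energy (harmonic, 1 M) at ωB97M-V/def2-TZVP//B3LYP-D3(BJ)/def2-SVP in the gas phase. Grimme's low modes on that standard state give a barrier that comes to 32.8 kcal/mol above the reactant at its lowest located minimum, in free energy (low modes after Grimme, 1 M) at ωB97M-V/def2-TZVP//B3LYP-D3(BJ)/def2-SVP in the gas phase.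

Where does the step lead? The path closes with a reaction energy of -14.6 kcal/mol between the minima at the two ends of the path, in electronic energy at ωB97M-V/def2-TZVP//B3LYP-D3(BJ)/def2-SVP in the gas phase. I also have a reaction energy of -11.9 kcal/mol between the minima at the two ends of the path, in electronic energy at B3LYP-D3(BJ)/def2-SVP in the gas phase. My last entry is a reaction energy of -13.9 kcal/mol between the reactant and the product, each at its lowest located minimum, in electronic energy at ωB97M-V/def2-TZVP//B3LYP-D3(BJ)/def2-SVP in the gas phase. The blind forecast of -15.0 kcal/mol for the reaction energy in electronic energy between the reactant and the product, each at its lowest located minimum at ωB97M-V/def2-TZVP//B3LYP-D3(BJ)/def2-SVP in the gas phase lies 1.1 kcal/mol under the calculated value and counts as a hit.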